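Begin at the reactant end of the path, before any bond has started to change, and take the reaction as drawn: `F[C:5]1=[CH:6][CH2:4][CH2:11][CH:2]=[CH:3]1.N#C/[CH:1]=[CH:10]/C#N>>F[c:5]1[cH:6][cH:4][cH:11][cH:2][cH:3]1.N#C[CH2:1][CH2:10]C#N`.

The step drawn here, read from left to right, is a transfer of two hydrogens from a dihydroarene to an alkene, drawn as one step.

What do you have on the left? Two molecules. One is a six-membered carbon ring, and you can walk round it atom by atom: C5, C6, C4, C11, C2, C3, and back to C5. It has two double bonds, C5-C6 and C2-C3, and these are joined through the single bond C3-C5. The remaining two ring carbons, C4 and C11, are methylene carbons bonded to each other. Where is the fluorine? It stands on C5, a carbon of the double bond C5-C6. C6 is bonded to C4, which puts the fluorine-bearing carbon two bonds from C4 and three bonds from C11.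

And the other molecule? It is an alkene with the double bond C1-C10, trans as drawn. Each of C1 and C10 bears one hydrogen and one cyano group, so a cyano group stands directly on each carbon that takes up a hydrogen.

Now, which bonds must change? Two bonds form and two break. Follow H4: H4-C4 breaks and H4-C1 forms. Follow H11: C11-H11 breaks and H11-C10 forms. You can see that the two hydrogens come from neighbouring ring carbons and go to neighbouring alkene carbons, and that each of C4 and C11 keeps its other hydrogen.

What happens to the bonds between the heavy atoms? C1-C10 drops to a single bond. Round the ring, C4-C11, C4-C6, C11-C2 and C3-C5 gain double-bond character, while C2-C3 and C5-C6, the two drawn double bonds, become ring bonds of a benzene ring.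

What stands at the right end of the path, then? You have fluorobenzene, with the fluorine still on C5, and an open chain in which C1 and C10 are methylene carbons joined by a single bond, each still bearing its cyano group.

How far a bond has come means the share that it has made of its change in Wiberg bond order between the path's two ends; energies are electronic, at B3LYP-D3(BJ)/def2-SVP, in the gas phase, counted from the complex of the two partners.

This step's barrier is 25.3 kcal/mol and its reaction energy -39.9 kcal/mol.

The saddle point has H4-C1 at 1.44 Å (bond order 0.39), H11-C10 at 1.53 Å (bond order 0.31), H4-C4 at 1.32 Å (bond order 0.52) and C11-H11 at 1.26 Å (bond order 0.59).

On the mean the four forming and breaking bonds have come 40% of their way at the saddle point; the 33 steps of its class computed alike show a median of 40%, eight of ten between 39% and 41%: this step lies at that median.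

Of these steps the half with a reaction energy of -39.0 kcal/mol or under has its saddle points at a median of 40%, the other half at 41%: within a point of each other: in this class the two halves do not part; this step is of the more downhill half.

The 154 classes computed alike, cut in three by their median reaction energies: in the most downhill third (-108.0 kcal/mol to -35.0 kcal/mol) the classes' saddle points lie at a median of 26%, in the middle third at 39%, in the third at the uphill end (-10.0 kcal/mol to +38.3 kcal/mol) at 51%; this step's class, at -39.0 kcal/mol, is of the first third; for related steps textbooks know this direction, the more downhill the earlier the saddle point, as the Hammond postulate.

In this step's class the bonds have come within one point of the class's median in eight of ten or more of the steps: so much to allow for on a next step of the class. This step's barrier is better taken from ωB97M-V/def2-TZVP, which on the same geometries gives 34.9 kcal/mol.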